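`O=[S:7]1(=O)[CH2:9][CH:5]=[CH:3][CH:2]=[C:8](c2ccco2)[CH2:10]1`

Notes to self, for later. C9-S7 and C10-S7 are the two bonds that have to break, both at S7, in this step: `O=[S:7]1(=O)[CH2:9][CH:5]=[CH:3][CH:2]=[C:8](c2ccco2)[CH2:10]1>>O=[S:7]=O.c1coc([C:8](/[CH:2]=[CH:3]\[CH:5]=[CH2:9])=[CH2:10])c1`. The drawn reactant has a seven-membered ring. S7 carries two oxygens, and a furan ring is attached to C8. With S7 gone, the carbon chain is open, and the drawing shows the double bonds moving along it: C9-C5 rises to a double bond, C3-C2 rises to a double bond, and C8-C10 rises to a double bond, while C5-C3 drops to a single bond and C2-C8 drops to a single bond. The step drawn here, read from left to right, is a cheletropic loss of sulfur dioxide from a 2,7-dihydrothiepine 1,1-dioxide to a hexa-1,3,5-triene whose middle double bond is cis along the chain.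

How high is the barrier of this step? Is that height one number, or does it move with the kind of energy? And from which point on the path does the count begin?

Convention first: the level is ωB97M-V/def2-TZVP//B3LYP-D3(BJ)/def2-SVP in the gas phase and the energies are given in electronic energy, unless something else is named; a barrier is counted from the reactant at its lowest located minimum. For the bare electronic energy, the calculation gives a 36.7 kcal/mol barrier in electronic energy above the reactant at its lowest located minimum at ωB97M-V/def2-TZVP//B3LYP-D3(BJ)/def2-SVP in the gas phase. Now through the kinds of energy, one at a time. With zero-point energy included, the step faces a 34.3 kcal/mol barrier in electronic energy with zero-point energy above the reactant at its lowest located minimum at ωB97M-V/def2-TZVP//B3LYP-D3(BJ)/def2-SVP in the gas phase. The enthalpy count has a 34.7 kcal/mol barrier in enthalpy above the reactant at its lowest located minimum at ωB97M-V/def2-TZVP//B3LYP-D3(BJ)/def2-SVP in the gas phase.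

The free energy of activation is the free-energy difference between the saddle point and the reactant, the gap that a rate equation takes in. Treated harmonically, the step faces a 33.6 kcal/mol barrier in free energy (harmonic, 1 atm) above the reactant at its lowest located minimum at ωB97M-V/def2-TZVP//B3LYP-D3(BJ)/def2-SVP in the gas phase. Seen as a shift, going from electronic energy to free energy (harmonic, 1 atm) at B3LYP-D3(BJ)/def2-SVP in the gas phase lowers the barrier, counted from the reactant at its lowest located minimum, by 3.1 kcal/mol. Low modes next: the treatment after Grimme brings a 33.6 kcal/mol barrier in free energy (low modes after Grimme, 1 atm) above the reactant at its lowest located minimum at ωB97M-V/def2-TZVP//B3LYP-D3(BJ)/def2-SVP in the gas phase. Now the standard state, harmonic treatment first: here the step shows a 33.6 kcal/mol barrier in free energy (harmonic, 1 M) above the reactant at its lowest located minimum at ωB97M-V/def2-TZVP//B3LYP-D3(BJ)/def2-SVP in the gas phase. With the Grimme low modes on that same standard state, the step shows a 33.6 kcal/mol barrier in free energy (low modes after Grimme, 1 M) above the reactant at its lowest located minimum at ωB97M-V/def2-TZVP//B3LYP-D3(BJ)/def2-SVP in the gas phase.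

Next, the zero of the count. Every barrier so far starts from the reactant at its lowest located minimum. The minimum at the reactant end of the path is a starting point of its own, and counted from there the step has a 35.3 kcal/mol barrier in electronic energy above the minimum at the reactant end of the path at ωB97M-V/def2-TZVP//B3LYP-D3(BJ)/def2-SVP in the gas phase.

Where does the step lead? The step shows a reaction energy of 10.8 kcal/mol in electronic energy between the minima at the two ends of the path at B3LYP-D3(BJ)/def2-SVP in the gas phase. The path has a reaction energy of 21.1 kcal/mol in electronic energy between the minima at the two ends of the path at ωB97M-V/def2-TZVP//B3LYP-D3(BJ)/def2-SVP in the gas phase.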